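I begin with the reaction as drawn: `c1cc(S(=O)(N2c3c(CO[C@@H](n4cnc5nc(Cl)n[c:7](c45)[Cl:4])C2)cccc3)=O)c(cc1)[N+]([O-])=O.C[NH:5]C>>C[NH+:5](C)[c:7]1c2c(ncn2[C@@H]2OCc3ccccc3N(C2)S(=O)(=O)c2c(cccc2)[N+](=O)[O-])nc(n1)Cl.[Cl-:4]`.

The drawing shows an attack by a neutral amine at a heteroaryl carbon that carries chlorine.

The forecaster thought that C7 was strongly activated. It reasoned that the ring nitrogens, the fused imidazole ring and the second chlorine would all draw charge from that carbon.

Now I read the labels for myself. C7 bears Cl4. N5 belongs to the dimethylamine, with two methyl groups and one hydrogen. On the right of the arrow, N5 keeps that hydrogen and bears a positive charge, and Cl4 stands alone as chloride. So C7-N5 forms and C7-Cl4 breaks. The sulfonyl group, the nitro group and the second chlorine appear on both sides. I commit to that reading and go on.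

The forecaster argued that charge separation would be the main penalty in the gas phase. It expected a ring nitrogen to hold the negative charge. The forecaster pictured a transition state fairly like an addition adduct. The new bond should be well advanced there, and the leaving bond should be stretched but not fully broken. C7-N5 should be close to a stretched single bond. C7-Cl4 should be clearly longer than its normal value. The forecaster judged that the activation of the ring would be offset in the gas phase, so the barrier should be moderate.

I write that down and open the calculation.

Both energies and geometries rest on the neural network potential OrbMol v2.

The measure is gas-phase electronic energy, from the complex of both partners.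

How high is the saddle point? The calculation finds a barrier of 14.8 kcal/mol. The start is one located arrangement of the partners, in one conformer, which need not be the lowest.

The blind forecast of 23.0 kcal/mol for the barrier lay 8.2 kcal/mol too high.

And the energy of the whole step? Next comes a reaction energy of -12.4 kcal/mol, between the two end minima, where the products lie together as an ion pair.

How far have the two bonds changed at the saddle point? GFN2-xTB yielded charges and Wiberg bond orders. The structure there has a C7-N5 bond order of 0.47 at the saddle point and a C7-Cl4 bond order of 0.83.

Now the lengths, one bond at a time. I take the new bond here, and the computation shows C7-N5 at 1.46 Å at the end of the path. The saddle point has C7-N5 of length 1.83 Å at the saddle point.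

The guess of 1.75 Å for C7-N5 was 0.08 Å too short.

I turn to the carbon-chlorine bond, where the optimised structure shows C7-Cl4 of length 1.73 Å at the reactant end. The transition state holds C7-Cl4 measuring 1.84 Å at the transition state.

The forecast of 2.15 Å for C7-Cl4 proved 0.31 Å too long. The potential imitates ωB97M-V in def2-TZVPD. To match DFT on like steps, the energy of the saddle point was lowered by three tenths of a kcal/mol.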